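Two bonds have to be made in `COC(=O)[CH:9]=[N+:8]=[N-:4].C[C:5]#[C:1]C(F)F>>COC(=O)[C@H:9]1[N:8]=[N:4][C:5](C)=[C:1]1C(F)F`: C9-C1 and N4-C5. No bond is drawn as broken. C9-N8 drops to a single bond, and C1-C5, drawn triple on the left, is drawn double on the right. The product holds a ring of five atoms, C9, N8, N4, C5 and C1, with the ester group and a hydrogen on C9, the methyl group on C5 and the difluoromethyl group on C1.

What kind of step is this? As drawn, from left to right, this step is a 1,3-dipolar cycloaddition of a diazo compound to an alkyne.

On which structures do the energies rest? The saddle point and the minima on both sides were optimised at B3LYP-D3(BJ)/def2-SVP in the gas phase, and that level is the geometry's own. At the saddle point the reacting atoms form a ring of five atoms, and the carbonyl group on C9 is s-trans. Each of the four other levels here is a single point on those structures.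

This leaves three questions open. What does going from the geometry's own level to each of the four others do to the barrier? What are the barriers themselves? And what are the reaction energies? Read every energy as electronic energy at B3LYP-D3(BJ)/def2-SVP in the gas phase unless the sentence names something else, and every barrier as measured from the complex of the two partners.

Take the shifts now, beginning with the pair of levels that share a functional and differ in basis set. For one of them, from B3LYP-D3(BJ)/def2-SVP to ωB97X-D/def2-SVP//B3LYP-D3(BJ)/def2-SVP the barrier, counted from the complex of the two partners, rises by 2.3 kcal/mol; both barriers are in electronic energy in the gas phase. For its partner, from B3LYP-D3(BJ)/def2-SVP to ωB97X-D/6-311+G(d,p)//B3LYP-D3(BJ)/def2-SVP the barrier, counted from the complex of the two partners, rises by 2.4 kcal/mol; both barriers are in electronic energy in the gas phase. Another level brings a functional of its own, and here from B3LYP-D3(BJ)/def2-SVP to ωB97M-V/def2-TZVP//B3LYP-D3(BJ)/def2-SVP the barrier, counted from the complex of the two partners, rises by 1.5 kcal/mol; both barriers are in electronic energy in the gas phase. The remaining level brings one more functional, and with it from B3LYP-D3(BJ)/def2-SVP to M06-2X/def2-TZVP//B3LYP-D3(BJ)/def2-SVP the barrier, counted from the complex of the two partners, rises by 3.4 kcal/mol; both barriers are in electronic energy in the gas phase.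

How high is the barrier itself at each level? The geometry's own level gives a 22.4 kcal/mol barrier in electronic energy above the complex of the two partners at B3LYP-D3(BJ)/def2-SVP in the gas phase. The pair that shares a functional comes next, with a 24.7 kcal/mol barrier in electronic energy above the complex of the two partners at ωB97X-D/def2-SVP//B3LYP-D3(BJ)/def2-SVP in the gas phase. Its partner has a 24.8 kcal/mol barrier in electronic energy above the complex of the two partners at ωB97X-D/6-311+G(d,p)//B3LYP-D3(BJ)/def2-SVP in the gas phase. Then comes a 23.9 kcal/mol barrier in electronic energy above the complex of the two partners at ωB97M-V/def2-TZVP//B3LYP-D3(BJ)/def2-SVP in the gas phase. The remaining level has a 25.8 kcal/mol barrier in electronic energy above the complex of the two partners at M06-2X/def2-TZVP//B3LYP-D3(BJ)/def2-SVP in the gas phase.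

What separates the two ends of the path, taking the levels in the same order? The calculation begins with a reaction energy in electronic energy between the minima at the two ends of the path at B3LYP-D3(BJ)/def2-SVP in the gas phase that comes to -39.5 kcal/mol. The pair that shares a functional opens with a reaction energy in electronic energy between the minima at the two ends of the path at ωB97X-D/def2-SVP//B3LYP-D3(BJ)/def2-SVP in the gas phase that comes to -46.5 kcal/mol. Its partner has a reaction energy in electronic energy between the minima at the two ends of the path at ωB97X-D/6-311+G(d,p)//B3LYP-D3(BJ)/def2-SVP in the gas phase that comes to -44.1 kcal/mol. Then comes a reaction energy in electronic energy between the minima at the two ends of the path at ωB97M-V/def2-TZVP//B3LYP-D3(BJ)/def2-SVP in the gas phase that comes to -44.6 kcal/mol. The remaining level has a reaction energy in electronic energy between the minima at the two ends of the path at M06-2X/def2-TZVP//B3LYP-D3(BJ)/def2-SVP in the gas phase that comes to -39.1 kcal/mol.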